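`C1C[C:6](=[O+:3][O-:9])C1.N#CCC1([SH:8])CC1`

The bonds to be made are C6-S8 and O9-H8, and the bond to be broken is S8-H8, in the step `C1C[C:6](=[O+:3][O-:9])C1.N#CCC1([SH:8])CC1>>N#CCC1([S:8][C:6]2([O:3][OH:9])CCC2)CC1`. The step drawn here, read from left to right, is an addition of the S-H bond of a single thiol molecule across a carbonyl oxide, computed in the gas phase.

Read the two partners from the drawing. In `[O-:9][O+:3]=[C:6]1CCC1`, C6 is a member of a four-membered carbon ring and carries a double bond to O3; O3 bears the positive formal charge, and the terminal O9 bears the negative one. In `N#CCC1([SH:8])CC1`, S8 stands on a carbon of a three-membered ring, and that same carbon also carries the cyanomethyl group; S8 holds H8. On the right of the arrow, in `N#CCC1([S:8][C:6]2([O:3][OH:9])CCC2)CC1`, C6 is bonded to S8 and to O3, the former H8 stands on O9, and both formal charges are gone. C6-O3 drops to a single bond. The cyano group and both rings are drawn alike on the two sides.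

Two conventions come in here. Unless the sentence names something else, read every energy as electronic energy at B3LYP-D3(BJ)/def2-SVP in the gas phase and every barrier as measured from the complex of the two partners. Bond orders are Wiberg bond orders in the IAO basis.

The atoms to watch along the path are S8, H8, O9 and C6. 25% into the stretch of the path in which the bonds change, the electronic energy at B3LYP-D3(BJ)/def2-SVP in the gas phase stands at 2.9 kcal/mol above the complex of the two partners; C6-S8 is 2.75 Å long (bond order 0.18), O9-H8 is 1.58 Å long (0.20), S8-H8 is 1.44 Å long (0.76).

Where does the transition state lie on this stretch? The transition state comes at 28% of the stretch of the path in which the bonds change.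

How high is the barrier for this step? The calculation gives a barrier of 3.0 kcal/mol in electronic energy above the complex of the two partners at B3LYP-D3(BJ)/def2-SVP in the gas phase. Beside it stands a barrier of 4.8 kcal/mol in electronic energy above the complex of the two partners at ωB97M-V/def2-TZVP//B3LYP-D3(BJ)/def2-SVP in the gas phase.

How far have C6-S8, O9-H8 and S8-H8 come at the transition state? At the transition state the three forming and breaking bonds stand, on average, at 22% of their change in bond order; under 40% counts as early and over 60% as late, so it is early; the per cent of the stretch measures something else, the place on the way. O9-H8 and S8-H8 are about equally far along at the transition state.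

H8 is the atom shared by the forming O9-H8 and the breaking S8-H8. Do these two bonds change together or one after the other? Along the path O9-H8 and S8-H8 change together. O9-H8 reaches half of its change at 34% of the stretch of the path in which the bonds change, and S8-H8 reaches half of its change at 35% of that stretch.

The remaining bond is C6-S8, the link between the two partners. Where does C6-S8 reach the middle of its change? C6-S8 reaches half of its change at 40% of that stretch. Along the path the bonds change in one stage.

The bonds to look at now are C6-S8 and O9-H8, with S8-H8 beside them. 76% into the stretch of the path in which the bonds change, the electronic energy at B3LYP-D3(BJ)/def2-SVP in the gas phase stands at 19.1 kcal/mol below the complex of the two partners; C6-S8 is 2.19 Å long (bond order 0.76), O9-H8 is 1.00 Å long (0.75), S8-H8 is 2.11 Å long (0.13). The point at 76% of that stretch is not the path's end: its energy stands 13.9 kcal/mol above the minimum at the product end of the path. The calculation finds a reaction energy that comes to -33.0 kcal/mol in electronic energy between the minima at the two ends of the path at B3LYP-D3(BJ)/def2-SVP in the gas phase.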